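Student: when someone quotes "the barrier" of this cycloaddition, which number do they mean?

Start with the bonds that have to be made. In `C=C[C:9]#[N+:7][O-:4].O=C/[CH:3]=[CH:6]/Cl>>C=C[C:9]1=[N:7][O:4][C@@H:3](C=O)[C@@H:6]1Cl` two new bonds appear: C9-C6 forms, and O4-C3 forms. No bond breaks outright. Within `C=C[C:9]#[N+:7][O-:4]` the triple bond C9-N7 drops to a double bond, and within `O=C/[CH:3]=[CH:6]/Cl` the double bond C6-C3 drops to a single bond. The reacting atoms C9, N7, O4, C3 and C6 form a ring of five atoms at the transition state, and the calculation describes the aldehyde's carbonyl group there as s-cis to the reacting double bond C6-C3. The product `C=C[C:9]1=[N:7][O:4][C@@H:3](C=O)[C@@H:6]1Cl` carries the aldehyde group on C3 and the chlorine on C6.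

That is a single saddle point. How high does it stand, and how does the answer depend on the kind of energy in which it is counted? A convention comes before any number: energies are given in electronic energy at ωB97M-V/def2-TZVP//B3LYP-D3(BJ)/def2-SVP in the gas phase, unless something else is named, and a barrier is counted from the separated molecules.

In that convention the calculation finds a barrier in electronic energy above the separated molecules at ωB97M-V/def2-TZVP//B3LYP-D3(BJ)/def2-SVP in the gas phase that comes to 13.6 kcal/mol. This is the bare figure, and every other figure is reached from it by a correction taken from the frequencies.

What does the zero-point energy do? On that point, going from electronic energy to electronic energy with zero-point energy at B3LYP-D3(BJ)/def2-SVP in the gas phase moves the barrier, counted from the separated molecules, by 1.0 kcal/mol, which counts as about the same. Next comes the enthalpy, where going from electronic energy to enthalpy at B3LYP-D3(BJ)/def2-SVP in the gas phase moves the barrier, counted from the separated molecules, by 0.4 kcal/mol, which counts as about the same.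

The free energy is the next kind to ask about. Here going from electronic energy to free energy (harmonic, 1 atm) at B3LYP-D3(BJ)/def2-SVP in the gas phase raises the barrier, counted from the separated molecules, by 13.5 kcal/mol. The saddle point then has a barrier in free energy (harmonic, 1 atm) above the separated molecules at ωB97M-V/def2-TZVP//B3LYP-D3(BJ)/def2-SVP in the gas phase that comes to 27.1 kcal/mol.

What remains is the standard state. The standard state of a free energy for dissolved species is a fixed reference concentration of one mole per litre for each of them, in place of the reference pressure used for a gas. With that reference, the computed value is a barrier in free energy (harmonic, 1 M) above the separated molecules at ωB97M-V/def2-TZVP//B3LYP-D3(BJ)/def2-SVP in the gas phase that comes to 25.2 kcal/mol.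

The softest vibrations can also be handled in another way. With that treatment and the molar reference one obtains a barrier in free energy (low modes after Grimme, 1 M) above the separated molecules at ωB97M-V/def2-TZVP//B3LYP-D3(BJ)/def2-SVP in the gas phase that comes to 25.8 kcal/mol. With the pressure reference, the same saddle point shows a barrier in free energy (low modes after Grimme, 1 atm) above the separated molecules at ωB97M-V/def2-TZVP//B3LYP-D3(BJ)/def2-SVP in the gas phase that comes to 27.7 kcal/mol.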